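Take the drawing `C[C:8](=[O:5])[N:3](C)[SiH2:2]c1ccccc1>>C/[C:8]([O:5][SiH2:2]c1ccccc1)=[N:3]\C`. On seeing it, the forecaster thought that Si2 would be open to a lone pair on O5. It reasoned that two hydrogens and a phenyl ring should leave that silicon easy to reach. It judged the methyl groups on C8 and N3 to be mostly spectators.

The step drawn here, read from left to right, is a 1,3-shift of a silyl group from nitrogen to oxygen.

What can be read off without any calculation? On the left, Si2 is bonded to N3, to a phenyl ring and to two hydrogens, and C8 holds O5 by a double bond. On the right, Si2 is bonded to O5, and C8 holds N3 by a double bond. So Si2-O5 forms and Si2-N3 breaks, and along with them N3-C8 rises to a double bond and C8-O5 drops to a single bond. N3 keeps its methyl group, and C8 keeps its own. That much is drawing, and everything else has to be estimated. Three questions remain: how high, how long, and how balanced.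

How high should the barrier be? The forecaster pictured a concerted shift, and it expected a height under that of a bond homolysis and over that of a simple rotation. How long should the two bonds to silicon be at the top? The forecaster assumed that each would be stretched beyond its normal length. It expected the bond to oxygen to end up the shorter of the two. How balanced should the top be? The forecaster argued that a strong bond to nitrogen would be traded for a similarly strong bond to oxygen. It concluded that the transition state should be central along the path.

Now the calculation. The thing to check before any height is whether a saddle point links the two drawings: the optimised structure has a single imaginary frequency of 213i cm-1. How high does that saddle point stand? What follows is electronic energy at ωB97M-V/def2-TZVP on geometries from B3LYP-D3(BJ)/def2-SVP in the gas phase wherever nothing else is named, with each barrier counted from the minimum at the reactant end of the path. The calculation gives a barrier of 12.0 kcal/mol in electronic energy above the minimum at the reactant end of the path at ωB97M-V/def2-TZVP//B3LYP-D3(BJ)/def2-SVP in the gas phase. The blind forecast of 24.0 kcal/mol for the barrier in electronic energy above the minimum at the reactant end of the path at ωB97M-V/def2-TZVP//B3LYP-D3(BJ)/def2-SVP in the gas phase lies 12.0 kcal/mol over the calculated value. The same calculation adds a reaction energy of 4.0 kcal/mol in electronic energy between the minima at the two ends of the path at ωB97M-V/def2-TZVP//B3LYP-D3(BJ)/def2-SVP in the gas phase.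

What about the bond that has to break? The computed path has Si2-N3 at 1.80 Å at the reactant end of the path, then Si2-N3 at 2.04 Å at the transition state. The forecast of 2.05 Å for Si2-N3 is 0.01 Å longer than the calculated value and counts as a hit. And the bond that has to form? The optimised saddle point holds Si2-O5 at 1.92 Å. The forecast of 2.00 Å for Si2-O5 is 0.08 Å longer than the calculated value and counts as a hit. The path ends with Si2-O5 at 1.72 Å at the product end of the path.

Lengths alone leave open how much bonding remains in those stretched contacts, and that needs another measure. By bond order is meant the Wiberg bond order in the IAO basis, by charge the IAO charge, at B3LYP-D3(BJ)/def2-SVP. On silicon the calculation has Si2-O5 with a bond order of 0.46 at the transition state and Si2-N3 with a bond order of 0.44. Around C8 the same structure has N3-C8 with a bond order of 1.56 and C8-O5 with a bond order of 1.27.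

Has charge moved on the atoms that trade partners? Silicon carries 0.88 e on Si2 at the reactant end of the path, then 0.92 e on Si2 at the transition state. Nitrogen carries -0.43 e on N3 at the reactant end of the path, then -0.34 e on N3 at the transition state.

Which motion makes up the crossing itself? Si2-O5 makes up 47% of the stretching of the two forming and breaking bonds in the imaginary mode, and Si2-N3 makes up 53% of the stretching of the two forming and breaking bonds in the imaginary mode.

How far have the bonds come by the top? Si2-O5 has covered 62% of the way to its product bond order at the transition state, and Si2-N3 has covered 48% of the way to its product bond order. On average the two forming and breaking bonds stand at 55% of their change in bond order. The pair shows a synchronicity of 0.87 at the transition state. Along the path the bonds change in one stage. The blind forecast that the transition state would be central holds: the transition state is central.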